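`CC(=O)[N-:7]/[N+:5](C)=[N:9]/C.c1csc([C:8]#[CH:4])c1>>CC(=O)[N:7]1[N:5](C)[N:9](C)[CH:4]=[C:8]1c1cccs1`

`C/[N:9]=[N+:5](\C)[N-:7]C(=O)C(F)(F)F.c1csc([C:8]#[CH:4])c1>>C[N:9]1[N:5](C)[N:7](C(=O)C(F)(F)F)[C:8](c2cccs2)=[CH:4]1`

The two reactions shown share their class: either one, taken from left to right as drawn, is a 1,3-dipolar cycloaddition of an azimine to an alkyne.

The acetyl member and the trifluoroacetyl member have the same alkyne on the left-hand side: C8 carries the thiophene ring, C4 carries a hydrogen atom, and the two carbons are joined by a triple bond. The partner of the alkyne in each member is a chain of three nitrogen atoms. N5, in the middle, bears a methyl group and a formal positive charge; N9, at one end, bears a methyl group and is double-bonded to N5; N7, at the other end, bears a formal negative charge and an acyl group. The right-hand side of each member is one molecule with a ring of five atoms: N7, N5, N9, C4 and C8. Two bonds form, N9-C4 and N7-C8, and these close the ring. As drawn, no link between two atoms is gone: C4-C8 is a double bond on the right-hand side, N9-N5 is a single bond, and the formal charges are absent. The one group that is changed is the acyl group on N7, acetyl in the acetyl member and trifluoroacetyl in the trifluoroacetyl member. It stands on N7 on both sides, directly on an atom whose bonds change. Its carbonyl carbon is the atom bonded to N7, and the three fluorine atoms of the trifluoroacetyl member, in the place of the three hydrogen atoms of the acetyl member, stand on the carbon next to that carbonyl carbon.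

Either member's reaction energy is a difference between the separate, relaxed molecules of the two sides: right-hand side less left-hand side; only the level changes; the reaction energies stay electronic and in the gas phase; the structures of reactants and products were optimised once, at B3LYP-D3(BJ)/def2-SVP, and both levels use them; reaction energies are ranked with their signs, the more negative being the lower, and not ranked at 1.0 kcal/mol or less apart.

For the reaction energy at M06-2X/def2-TZVP the calculation returns -60.2 kcal/mol for the acetyl member and -57.3 kcal/mol for the trifluoroacetyl member; the acetyl member's reaction energy is the lower of the two, by 2.9 kcal/mol.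

At ωB97M-V/def2-TZVP, -63.2 kcal/mol is computed as the reaction energy of the acetyl member, -60.4 kcal/mol as that of the trifluoroacetyl member; the two differ by 2.8 kcal/mol, with the acetyl member the lower.

Subtracting the acetyl member's reaction energy from the trifluoroacetyl member's gives the energy of a formal exchange: the trifluoroacetyl member's reaction forwards, the acetyl member's backwards.

The step from M06-2X/def2-TZVP to ωB97M-V/def2-TZVP changes the reaction energy of the acetyl member by -3.0 kcal/mol and that of the trifluoroacetyl member by -3.1 kcal/mol; the difference reads +2.9 kcal/mol at M06-2X/def2-TZVP and +2.8 kcal/mol at ωB97M-V/def2-TZVP and so changes by 0.1 kcal/mol.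

The count for this class covers 570 pairs built from 377 reactions: this change of level shifts a reaction energy by 2.8 kcal/mol and the difference within a pair by 0.3 kcal/mol, median sizes; in eight pairs out of ten the difference changes by at most 0.7 kcal/mol; ranking is possible at M06-2X/def2-TZVP for 473 pairs: at ωB97M-V/def2-TZVP the ranking comes out the same in 444, opposite in none, too close to call in 29; this pair was itself counted.

For one more pair from the class, the difference at M06-2X/def2-TZVP is kept as the estimate at ωB97M-V/def2-TZVP, with 0.7 kcal/mol either way covering eight cases out of ten; in 444 of the 473 ranked pairs the lower member stays the same; for a single reaction energy the median shift is 2.8 kcal/mol, two times the difference's 0.3 kcal/mol or more; agreement between the two settings is counted; the accuracy of either level is a separate matter.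

Held against that rule, this pair's difference changes by 0.1 kcal/mol, within the rule's 0.7 kcal/mol; the acetyl member stays the lower member, at M06-2X/def2-TZVP and at ωB97M-V/def2-TZVP.

How often such an estimate holds was counted on some computed cases of the class; for further cases it may hold less often.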